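`C#[C:5][C:3]#[N:8]`

The bond to be made is C5-N8 and the bond to be broken is C5-C3 in `C#[C:5][C:3]#[N:8]>>C#[C:5][N+:8]#[C-:3]`. Sorted by what happens to the bonds, this step stands with steps that start from one molecule, from two public data sets, recomputed alike, in which likewise a carbon-nitrogen bond forms and a carbon-carbon bond breaks. The class takes in which changing bonds share an atom and leaves out all else in a structure; in size the members go up to 10 non-hydrogen atoms. The reactant is cyanoacetylene, an open chain of four heavy atoms with one hydrogen. At one end of the chain stands an ethynyl group: a terminal carbon, which bears the hydrogen, joined by a triple bond to C5. At the other end stands the cyano group, in which C3 is triply bonded to N8. A single bond links C5 to C3, and C3 is the only neighbour of N8. No atom of the reactant carries a formal charge, and neither C3 nor N8 bears a hydrogen. The step starts from this one molecule and takes up no partner: the ethynyl group moves by way of C5 from C3 to N8, across the cyano group. At the saddle point C3, C5 and N8 form a ring of three atoms. The product is ethynyl isocyanide, in which the new bond makes N8 the link between C5 and C3. N8 now bears a formal positive charge, and C3, with N8 as its only neighbour, bears a formal negative charge. Geometries from B3LYP-D3(BJ)/def2-SVP; on them electronic energies in the gas phase, barriers from the minimum at the reactant end of the path. From B3LYP/def2-SVP to B3LYP-D3(BJ)/def2-SVP this step's barrier goes from 66.9 kcal/mol to 66.8 kcal/mol: by -0.1 kcal/mol. The class's own record, 297 steps computed alike: a median move of -0.3 kcal/mol, eight of ten from -1.0 kcal/mol to +0.4 kcal/mol: this step lies inside that span. In the median the class hardly moves, by -0.3 kcal/mol: what matters is the allowance; what carries over to a next step computed alike is the barrier at B3LYP/def2-SVP plus the class's median, with an allowance of 0.7 kcal/mol, as an estimate of the barrier at B3LYP-D3(BJ)/def2-SVP: it held in eight of ten or more of these steps. If nothing is added, this step's barrier at B3LYP/def2-SVP is 0.1 kcal/mol off the one at B3LYP-D3(BJ)/def2-SVP; with the median added the sum reads 66.6 kcal/mol and misses by 0.2 kcal/mol: within the allowance; here the barrier at B3LYP/def2-SVP taken as it is lies nearer than the sum. This step belongs to the 297 steps counted.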